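The bonds to be made and broken stand in `CCC[C@:4]1(C)[CH:7]=[CH:9][C:2]1=O>>CCC/[C:4](C)=[CH:7]/[CH:9]=[C:2]=O`. C2-C4 breaks. No pair of atoms that stood apart in the reactant is joined in the product; what gets made are two double bonds from single ones, and one double bond is given up. C7-C4 rises to a double bond, C2-C9 rises to a double bond, and C9-C7 drops to a single bond.

Take the left side. The reactant holds a four-membered ring. Its ring atoms are C2, C4, C7 and C9. C2 carries the carbonyl oxygen, C4 carries a methyl and a propyl group, and C7 and C9 each carry one hydrogen. On the right side the ring is gone: C4 still carries its methyl and propyl groups, C4, C7, C9 and C2 form an open chain, and C2 stands between C9 and the oxygen with a double bond to each. The step drawn here, read from left to right, is an electrocyclic ring opening of a cyclobutenone to a vinylketene. Along the path the bonds change in one stage.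

The bond to watch is C2-C4, the ring bond between the carbonyl carbon and the carbon with the methyl and propyl groups. The setting, unless another is named: electronic energy, B3LYP-D3(BJ)/def2-SVP, the gas phase, with a barrier measured from the minimum at the reactant end of the path. Bond orders are Wiberg bond orders in the IAO basis and charges are IAO charges. Where do C2 and C4 stand near the start of the stretch in which the bonds change? In the calculation, the point at 2% of the stretch of the path in which the bonds change has an electronic energy at B3LYP-D3(BJ)/def2-SVP in the gas phase of 8.7 kcal/mol above the minimum at the reactant end of the path, with 1.67 Å for C2-C4 (bond order 0.84).

How far along the stretch does C2-C4 reach the midpoint of its change? On the computed path, C2-C4 reaches half of its change at 53% of the stretch of the path in which the bonds change.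

The next thing to fix is the transition state. Where does it lie? Judged by how far the bond change has come at the transition state, 57% (under 40% early, over 60% late), the transition state is central; the per cent of the stretch says where it lies on the way, which is another measure. 58% of the stretch of the path in which the bonds change lies before the transition state.

Back to C2 and C4 at that same point of the stretch. How long is C2-C4 there, and what bond order does it keep? The calculation shows that the point at 58% of the stretch of the path in which the bonds change has an electronic energy at B3LYP-D3(BJ)/def2-SVP in the gas phase of 27.8 kcal/mol above the minimum at the reactant end of the path, with 2.10 Å for C2-C4 (bond order 0.42). The path goes on beyond the point at 58% of that stretch: the energy there is still 33.4 kcal/mol above the minimum at the product end of the path. The whole step comes to a reaction energy of -5.6 kcal/mol between the minima at the two ends of the path, in electronic energy at B3LYP-D3(BJ)/def2-SVP in the gas phase.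

How high is the climb from the reactant end? The calculation puts it at a 27.8 kcal/mol barrier above the minimum at the reactant end of the path, in electronic energy at B3LYP-D3(BJ)/def2-SVP in the gas phase. Beside it stands a 31.2 kcal/mol barrier above the minimum at the reactant end of the path, in electronic energy at ωB97M-V/def2-TZVP//B3LYP-D3(BJ)/def2-SVP in the gas phase.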